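The reaction `C/[CH:7]=[CH:6]\[CH:1]=[O:2].C/[CH:9]=[CH:3]\c1ccco1>>C[C@H:7]1[CH:6]=[CH:1][O:2][C@H:3](c2ccco2)[C@@H:9]1C` has a methyl group on C7 and another on C9. C7 is double-bonded to C6, C6 is joined to C1, and C1 carries the carbonyl oxygen O2. C9 is double-bonded to C3, and C3 bears a furan ring.

As drawn, from left to right, this step is a hetero-Diels-Alder reaction of a heterodiene with an alkene.

C7-C9 forms and O2-C3 forms, and a six-membered ring closes. C6-C1 rises to a double bond. C7-C6 drops to a single bond, C1-O2 drops to a single bond and C9-C3 drops to a single bond.

From these structures, the forecaster reasoned that a conjugated aldehyde and an alkene activated only by its furan ring should react at no especially fast pace. The forecaster argued that the furan ring would be a weaker donor than an alkoxy group. Both methyl groups would have to swing past the other molecule in a compact transition state. The carbon-carbon bond was thought to form in the lead, and this was expected to help somewhat. Trading two pi bonds for two sigma bonds should release energy. It should release less than an all-carbon ring closure would. The forecaster expected some conjugation of the furan ring and of the aldehyde to be lost, and the new enol ether conjugation should repay part of that loss. Three adjacent substituents on the new ring were expected to trim the gain further.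

Unless something else is named, barriers are counted from the separated molecules and given in electronic energy, in the gas phase, at ωB97M-V/def2-TZVP//B3LYP-D3(BJ)/def2-SVP.

The calculation gives a barrier of 26.7 kcal/mol above the separated molecules, in electronic energy at ωB97M-V/def2-TZVP//B3LYP-D3(BJ)/def2-SVP in the gas phase.

The blind forecast of 27.0 kcal/mol for the barrier in electronic energy above the separated molecules at ωB97M-V/def2-TZVP//B3LYP-D3(BJ)/def2-SVP in the gas phase lies 0.3 kcal/mol over the calculated value and counts as a hit.

Zero-point energy is the vibrational energy that a molecule keeps even in its lowest vibrational state. With this term included, the saddle point stands at a barrier of 28.3 kcal/mol above the separated molecules, in electronic energy with zero-point energy at ωB97M-V/def2-TZVP//B3LYP-D3(BJ)/def2-SVP in the gas phase. As a shift, going from electronic energy to electronic energy with zero-point energy at B3LYP-D3(BJ)/def2-SVP in the gas phase raises the barrier, counted from the separated molecules, by 1.6 kcal/mol. The next kind of energy is enthalpy, with a barrier of 27.3 kcal/mol above the separated molecules, in enthalpy at ωB97M-V/def2-TZVP//B3LYP-D3(BJ)/def2-SVP in the gas phase. Measured from the bare electronic value, going from electronic energy to enthalpy at B3LYP-D3(BJ)/def2-SVP in the gas phase moves the barrier, counted from the separated molecules, by 0.6 kcal/mol: the two values count as about the same.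

Free energy comes next, with a barrier of 42.1 kcal/mol above the separated molecules, in free energy (harmonic, 1 atm) at ωB97M-V/def2-TZVP//B3LYP-D3(BJ)/def2-SVP in the gas phase. In terms of the shift, going from electronic energy to free energy (harmonic, 1 atm) at B3LYP-D3(BJ)/def2-SVP in the gas phase raises the barrier, counted from the separated molecules, by 15.4 kcal/mol. A separate treatment of the low modes yields a barrier of 42.6 kcal/mol above the separated molecules, in free energy (low modes after Grimme, 1 atm) at ωB97M-V/def2-TZVP//B3LYP-D3(BJ)/def2-SVP in the gas phase. The standard state is the remaining choice. The harmonic treatment then yields a barrier of 40.2 kcal/mol above the separated molecules, in free energy (harmonic, 1 M) at ωB97M-V/def2-TZVP//B3LYP-D3(BJ)/def2-SVP in the gas phase. The low-mode treatment stands at a barrier of 40.7 kcal/mol above the separated molecules, in free energy (low modes after Grimme, 1 M) at ωB97M-V/def2-TZVP//B3LYP-D3(BJ)/def2-SVP in the gas phase.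

What remains is where the step leads. The path ends with a -16.5 kcal/mol reaction energy between the minima at the two ends of the path, in electronic energy at B3LYP-D3(BJ)/def2-SVP in the gas phase. It also has a -22.4 kcal/mol reaction energy between the minima at the two ends of the path, in electronic energy at ωB97M-V/def2-TZVP//B3LYP-D3(BJ)/def2-SVP in the gas phase. The step has a -29.6 kcal/mol reaction energy between the separate, relaxed molecules of the two sides, in electronic energy at ωB97M-V/def2-TZVP//B3LYP-D3(BJ)/def2-SVP in the gas phase.

The blind forecast of -19.0 kcal/mol for the reaction energy in electronic energy between the separate, relaxed molecules of the two sides at ωB97M-V/def2-TZVP//B3LYP-D3(BJ)/def2-SVP in the gas phase lies 10.6 kcal/mol over the calculated value.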